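`C[C+]([CH:4]=[CH2:7])[C:1](Cl)=[CH2:2]`

The bonds at stake are C7-C2, C7-C4 and C1-C2, as drawn in `C[C+]([CH:4]=[CH2:7])[C:1](Cl)=[CH2:2]>>CC1=[C:1](Cl)[CH2:2][CH2:7][CH+:4]1`. C7-C2 is the new bond. C7-C4 drops to a single bond, C1-C2 drops to a single bond, and the bond between C1 and the methyl-bearing carbon rises to a double bond. In the reactant, C1 carries the chlorine and a double bond to C2, while C4 carries a double bond to C7. Both C1 and C4 are attached to the cationic carbon, which also bears the methyl group. C2 and C7 are the two methylene ends of an open chain of five carbons, so the chain closes between its termini. The product is drawn as a five-membered ring, and its formal positive charge stands on C4.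

The step drawn here, read from left to right, is a 4 pi electrocyclic ring closure of a pentadienyl cation.

How high is the barrier to this closure? How far does the number move when the structures stay as they are and the energy is evaluated differently? And where does the step end?

One saddle point can be quoted with several numbers under the name of barrier, each of them correct for its own terms, so those terms come here. Energies are given in electronic energy at ωB97M-V/def2-TZVP//B3LYP-D3(BJ)/def2-SVP in the gas phase, unless something else is named, and a barrier is counted from the reactant at its lowest located minimum. For this closure the calculation finds a barrier in electronic energy above the reactant at its lowest located minimum at ωB97M-V/def2-TZVP//B3LYP-D3(BJ)/def2-SVP in the gas phase that comes to 4.3 kcal/mol.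

Now the geometries stay fixed and the method of evaluating them changes. The barrier in electronic energy above the reactant at its lowest located minimum in the gas phase, always with the saddle point and the minima on both sides as optimised at B3LYP-D3(BJ)/def2-SVP, comes to 5.9 kcal/mol at B3LYP-D3(BJ)/def2-SVP, 5.6 kcal/mol at B3LYP/6-31G(d), 4.8 kcal/mol at B3LYP-D3(BJ)/6-31G(d), 5.7 kcal/mol at ωB97X-D/def2-SVP and 4.3 kcal/mol at ωB97M-V/def2-TZVP.

The shifts can then be read one level at a time. Set against B3LYP-D3(BJ)/def2-SVP, B3LYP/6-31G(d)//B3LYP-D3(BJ)/def2-SVP moves the barrier, counted from the reactant at its lowest located minimum, by 0.3 kcal/mol, which counts as about the same, both in electronic energy in the gas phase. Next, set against B3LYP-D3(BJ)/def2-SVP, B3LYP-D3(BJ)/6-31G(d)//B3LYP-D3(BJ)/def2-SVP lowers the barrier, counted from the reactant at its lowest located minimum, by 1.1 kcal/mol, both in electronic energy in the gas phase. Finally, set against B3LYP-D3(BJ)/def2-SVP, ωB97X-D/def2-SVP//B3LYP-D3(BJ)/def2-SVP moves the barrier, counted from the reactant at its lowest located minimum, by 0.2 kcal/mol, which counts as about the same, both in electronic energy in the gas phase.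

The step ends at the closed ring `CC1=[C:1](Cl)[CH2:2][CH2:7][CH+:4]1`, with C7-C2 in place. The closure shows a reaction energy in electronic energy between the minima at the two ends of the path at B3LYP-D3(BJ)/def2-SVP in the gas phase that comes to -30.4 kcal/mol. The closure shows a reaction energy in electronic energy between the minima at the two ends of the path at ωB97M-V/def2-TZVP//B3LYP-D3(BJ)/def2-SVP in the gas phase that comes to -32.8 kcal/mol.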